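`Fc1cc(F)cc([C:2]2=[C:1](Cl)[C:9](=[O:5])[C:10](=[O:7])[O:8]2)c1`

On the ring carbon C2 sits a difluorophenyl group, with a fluorine atom at both meta positions, and next to it C1 carries a chlorine atom. C1 and C2 are joined by a double bond as drawn. The neighbour of C1 on the other side is C9, a ketone carbon bearing O5. C9 is bonded directly to C10, so two carbonyl groups stand side by side. C10 bears O7 and is also bonded to the ring oxygen O8, which makes it the carbon of an ester group, and O8 closes the ring back to C2. The reactant is thus a five-membered ring of four carbons and one oxygen.

The reaction as drawn is `Fc1cc(F)cc([C:2]2=[C:1](Cl)[C:9](=[O:5])[C:10](=[O:7])[O:8]2)c1>>[O+:7]#[C-:10].Fc1cc(F)cc([C:2](=[O:8])[C:1](Cl)=[C:9]=[O:5])c1`. As drawn, from left to right, this step is a loss of carbon monoxide from a furan-2,3-dione to an alpha-oxoketene.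

Reading the two sides against each other, O8-C10 breaks and C10-C9 breaks, so C10 leaves the ring with O7 as carbon monoxide. Both broken bonds end at that one carbon. In the open chain that remains, C1-C2 drops to a single bond, C9-C1 rises to a double bond, and O8-C2 rises to a double bond; in the departing carbon monoxide, C10-O7 rises to a triple bond. The chlorine atom stays on C1, O5 stays on C9, and the difluorophenyl group stays on C2.

From the structures one would expect the two breaking bonds to behave differently. The forecaster reasoned that C10-C9 would be intrinsically weak as a bond between two carbonyl carbons. O8-C10 should be shorter and stronger, with lone-pair donation from the oxygen into the C10 carbonyl. C10-C9 should therefore stretch first and be largely broken at the transition state, while O8-C10 would still be substantially intact. The forecaster argued that O8-C10 would let go only past the saddle point. The path was thought to have a single transition state reached in two stages. The transition state should sit somewhat past the midpoint. The forecaster judged that the second bond would not yet be far along there, and it concluded that the transition state would be central. The forecaster reasoned that the weak bond between the carbonyl carbons would hold the barrier down.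

The questions for the calculation are how these changes are spaced along the path, how high the path goes, and where its saddle point lies. Unless something else is named, an energy here is an electronic energy at B3LYP-D3(BJ)/def2-SVP in the gas phase, and a barrier is counted from the minimum at the reactant end of the path. The quantities to watch are the lengths and bond orders of the two ring bonds at C10; by bond order is meant the Wiberg bond order in the IAO basis.

At the carbon destined to leave, 1% into the stretch of the path in which the bonds change, the electronic energy at B3LYP-D3(BJ)/def2-SVP in the gas phase stands at 7.6 kcal/mol above the minimum at the reactant end of the path; O8-C10 is 1.46 Å long (bond order 0.89), C10-C9 is 1.61 Å long (0.84).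

Do the two ring bonds change together or one after the other? O8-C10 is half changed at 24% of the stretch of the path in which the bonds change, and C10-C9 is half changed at 44% of that stretch. As to the sequence, the blind forecast that C10-C9 would change before O8-C10 along the path does not hold: along the path C10-C9 lags behind O8-C10. The forecast that the path would run in two stages does not hold: along the path the bonds change in one stage.

Attention now returns to the same pair of bonds, at a point near the top of the climb. 51% into the stretch of the path in which the bonds change, the electronic energy at B3LYP-D3(BJ)/def2-SVP in the gas phase stands at 34.5 kcal/mol above the minimum at the reactant end of the path; O8-C10 is 2.13 Å long (bond order 0.21), C10-C9 is 2.08 Å long (0.35). At 51% of that stretch the path is not yet at its end: the energy there lies 9.3 kcal/mol above the minimum at the product end of the path. The step as drawn has a reaction energy of 25.2 kcal/mol in electronic energy between the minima at the two ends of the path at B3LYP-D3(BJ)/def2-SVP in the gas phase.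

Where on this stretch does the saddle point lie, and how high does it stand? The transition state comes at 55% of the stretch of the path in which the bonds change. At the transition state, C10-C9 is less advanced than O8-C10. For the position of the saddle point, the blind forecast that the transition state would be central does not hold: judged by how far the bond changes have come, the transition state is late. The climb to it comes out as a barrier of 34.6 kcal/mol in electronic energy above the minimum at the reactant end of the path at B3LYP-D3(BJ)/def2-SVP in the gas phase. Beside it stands a barrier of 32.3 kcal/mol in electronic energy above the minimum at the reactant end of the path at ωB97M-V/def2-TZVP//B3LYP-D3(BJ)/def2-SVP in the gas phase. The blind forecast of 32.0 kcal/mol for the barrier in electronic energy above the minimum at the reactant end of the path at B3LYP-D3(BJ)/def2-SVP in the gas phase came out 2.6 kcal/mol too low. On the same geometries the more reliable ωB97M-V/def2-TZVP gives this step a reaction energy of +17.8 kcal/mol.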